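`COC[C:4]1([Se@@:9](C)=[O:7])CCC[CH2:6]1`

At the reactant end of the path, Se9 is bonded to C4 and H6 is bonded to C6. The step as drawn is `COC[C:4]1([Se@@:9](C)=[O:7])CCC[CH2:6]1>>COC[C:4]1=[CH:6]CCC1.C[Se:9][OH:7]`. As drawn, from left to right, this step is a selenoxide syn elimination.

Reading the left-hand structure, C4 is a member of a five-membered ring of carbon atoms. Besides its two ring neighbours it carries a methoxymethyl group and Se9. Se9 in turn carries a methyl group and O7, drawn with a double bond to selenium. C6 is a ring neighbour of C4, and H6 is one of the hydrogens on C6. The right-hand side holds two molecules, `COC[C:4]1=[CH:6]CCC1` and `C[Se:9][OH:7]`. Comparing the two sides, H6 ends on O7 and selenium leaves the ring carbon: H6-O7 forms, H6-C6 breaks, C4-Se9 breaks, and C6-C4 rises to a double bond. Selenium and oxygen remain joined on the right-hand side, by a single bond as drawn.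

Two conventions apply to what comes next. The level is B3LYP-D3(BJ)/def2-SVP in the gas phase, the energies are given in electronic energy and a barrier is counted from the minimum at the reactant end of the path, unless something else is named. By bond order is meant the Wiberg bond order in the IAO basis, by charge the IAO charge.

The atoms to follow are H6, O7, C6, C4 and Se9: once 2% of the stretch of the path in which the bonds change lies behind, the electronic energy at B3LYP-D3(BJ)/def2-SVP in the gas phase has come to 4.1 kcal/mol above the minimum at the reactant end of the path; H6-O7 measures 1.90 Å (bond order 0.07), H6-C6 measures 1.11 Å (0.87), C4-Se9 measures 2.25 Å (0.69).

Where does the transition state lie? The transition state is reached at 51% of the stretch of the path in which the bonds change. How do H6-O7, H6-C6 and C4-Se9 stand at that point? Once 51% of the stretch of the path in which the bonds change lies behind, the electronic energy at B3LYP-D3(BJ)/def2-SVP in the gas phase has come to 13.8 kcal/mol above the minimum at the reactant end of the path; H6-O7 measures 1.33 Å (bond order 0.36), H6-C6 measures 1.28 Å (0.53), C4-Se9 measures 2.56 Å (0.40). How high is that saddle point? The calculation arrives at a barrier that comes to 13.8 kcal/mol above the minimum at the reactant end of the path, in electronic energy at B3LYP-D3(BJ)/def2-SVP in the gas phase. Beside it stands a barrier that comes to 21.5 kcal/mol above the minimum at the reactant end of the path, in electronic energy at ωB97M-V/def2-TZVP//B3LYP-D3(BJ)/def2-SVP in the gas phase.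

How far have the bond changes come at the transition state? Judged by how far the bond changes have come at the transition state, 44% on average (under 40% early, over 60% late), the transition state is central; the per cent of the stretch says where it lies on the way, which is another measure. How do H6-C6 and H6-O7 compare at that saddle point? At the transition state, H6-C6 and H6-O7 are about equally far along. And C4-Se9 against H6-C6? C4-Se9 and H6-C6 are about equally far along at the transition state.

Do H6-C6 and H6-O7 change together or one after the other along the path? Along the path H6-C6 and H6-O7 change together. At which point of the stretch is each of the three drawn bonds half changed? H6-O7 is half changed at 53% of the stretch of the path in which the bonds change, H6-C6 is half changed at 53% of that stretch, and C4-Se9 is half changed at 52% of that stretch. The path runs in one stage.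

Beyond the saddle point, the bonds to read are H6-O7 and C4-Se9: once 97% of the stretch of the path in which the bonds change lies behind, the electronic energy at B3LYP-D3(BJ)/def2-SVP in the gas phase has come to 2.6 kcal/mol below the minimum at the reactant end of the path; H6-O7 measures 0.99 Å (bond order 0.79), H6-C6 measures 1.88 Å (0.07), C4-Se9 measures 2.85 Å (0.08).

The path goes on beyond the point at 97% of that stretch: the energy there is still 8.0 kcal/mol above the minimum at the product end of the path. For the whole step the calculation gives a -10.6 kcal/mol reaction energy between the minima at the two ends of the path, in electronic energy at B3LYP-D3(BJ)/def2-SVP in the gas phase.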